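`CC1([S@H+:9][SiH2-:3])CC1>>CC1([S:9][SiH3:3])CC1`

`CC(C)(C)C1([S@@H+:9][SiH2-:3])CC1>>CC(C)(C)C1([S:9][SiH3:3])CC1`

Each of the two reactions drawn here, read from left to right, is a shift of a hydrogen from sulfur to silicon in the Lewis adduct of a silylene with a single thiol molecule, the second half of the insertion into the S-H bond, computed in the gas phase.

Both reactions keep the same core: a three-membered carbon ring, one carbon of which carries sulfur S9, and S9 in turn carries silicon Si3 and the hydrogen H9. In each reactant S9 is drawn with a positive charge and Si3, which holds two further hydrogens, with a negative charge. In both reactions the Si3-H9 bond forms and the S9-H9 bond breaks, and S9 and Si3 are joined on both sides of the arrow. The one change is on the ring carbon bonded to S9: the methyl member has a methyl group there, the tert-butyl member a tert-butyl group. That carbon stands next to S9, and none of its own bonds forms or breaks. Each product is neutral: S9 links the ring carbon to Si3, and Si3 carries three hydrogens.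

The geometries come from the gas phase for both media; the barriers are given in electronic energy, all of them at B3LYP-D3(BJ)/def2-SVP; which barrier is the lower is said only for gaps over 1.0 kcal/mol; either member's barrier starts from the reactant at its lowest located minimum. The methyl member's barrier stands at 15.9 kcal/mol and the tert-butyl member's at 17.5 kcal/mol in the gas phase: the methyl member has the lower barrier, by 1.6 kcal/mol. The methyl member comes to a barrier of 18.3 kcal/mol in a conductor-like polarizable continuum model of toluene, the tert-butyl member to one of 19.4 kcal/mol: the methyl member has the lower barrier, by 1.1 kcal/mol. Going from the gas phase to the conductor-like model of toluene, the barrier of the methyl member moves by +2.4 kcal/mol, that of the tert-butyl member by +1.9 kcal/mol; taken as the tert-butyl member's barrier less the methyl member's, the gap is +1.6 kcal/mol in the gas phase and +1.1 kcal/mol in the conductor-like model of toluene, a move of 0.5 kcal/mol. Over 123 counted pairs, made of 117 reactions of this class, the same change of medium moves a barrier by 2.1 kcal/mol in the median and a pair's gap by 0.2 kcal/mol, sizes without sign; eight of ten gaps move by 0.4 kcal/mol or less; of the 50 pairs with a called gap in the gas phase the order is the same in the conductor-like model of toluene for 43, the other way round for none and too close to call for 7; this pair is among those counted. If a further pair of this class is in question, what the gap is in the gas phase serves as the estimate in the conductor-like model of toluene, and eight of ten stay within 0.4 kcal/mol of that; against a gap's 0.2 kcal/mol, a barrier's own median move is 2.1 kcal/mol: twice as much or more; these numbers are on the change of medium alone, not on how true the continuum model is. Worked on this pair: a move of 0.5 kcal/mol, beyond the allowance of 0.4 kcal/mol; the order of the two holds, with the methyl member the lower in the gas phase as in the conductor-like model of toluene.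

How often such an estimate holds was counted on some computed cases of the class; for further cases it may hold less often.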